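`C[BH-:1](C)[N+:7](c1ccco1)=[CH2:3]`

Two methyl groups and the hydrogen H1 sit on B1 in `C[BH-:1](C)[N+:7](c1ccco1)=[CH2:3]>>C[B:1](C)[N:7](c1ccco1)[CH3:3]`, and next to B1 stands N7, which carries a furan ring and the methylene end C3. Do you see the formal charges? On the left B1 is negative and N7 is positive; on the right neither atom carries a charge. What has to change? H1-C3 forms, B1-H1 breaks, and C3-N7 drops to a single bond, which leaves a methyl group on N7. The step drawn here, read from left to right, is a hydride shift from boron to carbon in the Lewis adduct of a borane and an imine. The step starts from the Lewis adduct of the borane and the imine, and the B-N bond stays; the saddle point and the path are computed here for that adduct alone, in the gas phase.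

So how high is the barrier of this step, and what do you mean when you say "the barrier"? Which kind of energy do you quote, and from which point do you count? Let us take these questions in turn. What follows is electronic energy at ωB97M-V/def2-TZVP on geometries from B3LYP-D3(BJ)/def2-SVP in the gas phase, with each barrier counted from the reactant at its lowest located minimum, wherever nothing else is named. On that footing, this saddle point has a barrier that comes to 22.3 kcal/mol above the reactant at its lowest located minimum, in electronic energy at ωB97M-V/def2-TZVP//B3LYP-D3(BJ)/def2-SVP in the gas phase.

Now walk through the kinds of energy. What do you get once zero-point energy comes in? You arrive at a barrier that comes to 20.7 kcal/mol above the reactant at its lowest located minimum, in electronic energy with zero-point energy at ωB97M-V/def2-TZVP//B3LYP-D3(BJ)/def2-SVP in the gas phase. Next comes enthalpy, where the step has a barrier that comes to 20.7 kcal/mol above the reactant at its lowest located minimum, in enthalpy at ωB97M-V/def2-TZVP//B3LYP-D3(BJ)/def2-SVP in the gas phase. Then free energy, with the harmonic treatment: here you read a barrier that comes to 20.7 kcal/mol above the reactant at its lowest located minimum, in free energy (harmonic, 1 atm) at ωB97M-V/def2-TZVP//B3LYP-D3(BJ)/def2-SVP in the gas phase. How large is the shift on the geometry level? At B3LYP-D3(BJ)/def2-SVP in the gas phase, free energy (harmonic, 1 atm) in place of electronic energy lowers the barrier, counted from the reactant at its lowest located minimum, by 1.6 kcal/mol. Treat the low modes after Grimme, and the saddle point has a barrier that comes to 20.7 kcal/mol above the reactant at its lowest located minimum, in free energy (low modes after Grimme, 1 atm) at ωB97M-V/def2-TZVP//B3LYP-D3(BJ)/def2-SVP in the gas phase.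

What about the standard state? A standard state is the reference concentration at which every species is taken to stand when a free energy is quoted. With the harmonic treatment and the molar standard state, you find a barrier that comes to 20.7 kcal/mol above the reactant at its lowest located minimum, in free energy (harmonic, 1 M) at ωB97M-V/def2-TZVP//B3LYP-D3(BJ)/def2-SVP in the gas phase. With the low modes after Grimme and that same standard state, you find a barrier that comes to 20.7 kcal/mol above the reactant at its lowest located minimum, in free energy (low modes after Grimme, 1 M) at ωB97M-V/def2-TZVP//B3LYP-D3(BJ)/def2-SVP in the gas phase.

From where do you count? Every number so far starts from the reactant at its lowest located minimum. The minimum at the reactant end of the path is a starting point of its own. Here the step has a barrier that comes to 21.0 kcal/mol above the minimum at the reactant end of the path, in electronic energy at ωB97M-V/def2-TZVP//B3LYP-D3(BJ)/def2-SVP in the gas phase.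

And where does the step lead? The step shows a -38.4 kcal/mol reaction energy between the minima at the two ends of the path, in electronic energy at B3LYP-D3(BJ)/def2-SVP in the gas phase. The step has a -40.6 kcal/mol reaction energy between the minima at the two ends of the path, in electronic energy at ωB97M-V/def2-TZVP//B3LYP-D3(BJ)/def2-SVP in the gas phase.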